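How much does it cost to put an ethyl group on a ring nitrogen of this molecule? Here is the step as drawn: `O(c1nc(Cl)c[n:4]c1)c1cccc(NC(Nc2noc(c2)C(C)(C)C)=O)c1.C[CH2:1][Br:7]>>c1(Oc2cccc(c2)NC(=O)Nc2cc(C(C)(C)C)on2)c[n+:4](cc(n1)Cl)[CH2:1]C.[Br-:7]`. The change drawn is a halide displacement at carbon by a pyridine-type ring nitrogen.

Start with the drawing. The substrate is a long molecule with several groups, but the labels pick out one atom of it, N4, and the bromoethane brings C1 and Br7. One bond forms, N4-C1, and one breaks, C1-Br7. N4 sits in a six-membered ring of two nitrogens and four carbons. On each side of N4 stands a ring carbon bearing one hydrogen. The carbons bearing chlorine and the ether oxygen each stand next to one of those two, with the second ring nitrogen between them. C1 carries a methyl group, two hydrogens and the bromine. On the product side N4 bears the ethyl group and a formal positive charge, and the bromine stands apart as bromide. The ether link, the benzene ring, the urea and the five-membered ring with its tert-butyl group are drawn the same on both sides.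

What does the saddle point look like? How close has N4 come to C1 there, and how much has C1-Br7 stretched? The bromoethane shows C1-Br7 of length 1.96 Å in the path's first minimum. Against that, the optimised structure has 1.96 Å for N4-C1 and 2.57 Å for C1-Br7 at the transition state. The finished bond shows N4-C1 measuring 1.49 Å at the path's end.

How much of each bond is there at the saddle point? Here, bond orders (Wiberg) and charges were taken from GFN2-xTB. We get a bond order of 0.35 for N4-C1 at the saddle and a bond order of 0.49 for C1-Br7.

Which partner gives electrons, and which takes them? The substrate has given up charge at the transition state, and the bromoethane has taken up charge at the saddle point.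

Now back to the price. A neural network potential named OrbMol v2 supplied energies and coordinates. For the energy, energies are gas-phase electronic energy, counted from the two partners' complex, if nothing else is said. For this step, the computation returns a barrier of 34.1 kcal/mol. The barrier comes from one starting conformer. The potential was trained to match ωB97M-V in def2-TZVPD.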